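`CC[N:2]=[N+:5]=[N-:6].COB(OC)[C:7]#[CH:1]`

Bonds to make: N2-C7 and N6-C1, in `CC[N:2]=[N+:5]=[N-:6].COB(OC)[C:7]#[CH:1]>>CC[n:2]1[n:5][n:6][cH:1][c:7]1B(OC)OC`. As drawn, from left to right, this step is a 1,3-dipolar cycloaddition of an azide to an alkyne. On the breaking side, the drawing has no bond that comes apart, and no atom leaves either molecule.

The azide is ethyl azide, a chain of three nitrogens. N2 carries the ethyl group and is double-bonded to N5; N5 has the formal plus charge and is double-bonded to N6; N6 is the end of the chain and has the formal minus charge. The other partner is a terminal alkyne with C7-C1 as its triple bond: C1 carries a hydrogen, and C7 carries a boron atom with two methoxy groups on it. The pairing as drawn joins the ethyl-bearing nitrogen N2 to the boron-bearing carbon C7, and the chain end N6 to the hydrogen-bearing carbon C1.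

New in the product is a five-membered triazole ring of N2, N5, N6, C1 and C7, with the ethyl and boron groups on neighbouring ring atoms.

Electronic energies in the gas phase, barriers from the complex of the two partners; both levels on geometries from B3LYP-D3(BJ)/def2-SVP. This step's barrier reads 18.0 kcal/mol at B3LYP-D3(BJ)/def2-SVP and 22.8 kcal/mol at ωB97M-V/def2-TZVP, a move by +4.8 kcal/mol. The median move among 93 steps of its class computed alike is +3.9 kcal/mol; between +3.0 kcal/mol and +5.0 kcal/mol fall eight of ten moves: this step lies inside that span. On a next step computed alike the B3LYP-D3(BJ)/def2-SVP barrier and the class's median together estimate the barrier that ωB97M-V/def2-TZVP would give, allowance 1.1 kcal/mol: eight of ten or more of the counted steps lay inside. With nothing added this step's barriers at B3LYP-D3(BJ)/def2-SVP and at ωB97M-V/def2-TZVP lie 4.8 kcal/mol apart; the sum with the median is 21.9 kcal/mol, 0.9 kcal/mol the distance left: within the allowance. This step is itself among the 93 steps counted.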